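`CC(C)(C)[C:1]1=[CH:3]C[CH:5]=[CH:7]1.FC[CH:6]=[O:4]`

The ring in which the bonds change has six atoms, C3, C1, C7, C5, C6 and O4, and the reaction as drawn carries them as labels: `CC(C)(C)[C:1]1=[CH:3]C[CH:5]=[CH:7]1.FC[CH:6]=[O:4]>>CC(C)(C)[C:1]1=[CH:7][C@@H:5]2C[C@H:3]1[O:4][C@@H:6]2CF`. The step drawn here, read from left to right, is a hetero-Diels-Alder reaction of a diene with a heterodienophile. In the five-membered ring, C1 carries the tert-butyl group, C1-C3 and C5-C7 are the two double bonds, and C7-C1 joins them. C3 and C5 are the ends of the diene, and a methylene carbon links them. In the aldehyde, C6 carries the fluoromethyl group and is double-bonded to O4. C5-C6 forms and C3-O4 forms, so the two molecules are joined at both ends of the diene. C1-C3 and C5-C7 drop to single bonds, C7-C1 rises to a double bond, and C6-O4 drops to a single bond. The methylene carbon becomes the one-atom bridge of a bicyclic product. The transition state is endo.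

How high is the barrier of this step? Which number is meant by that word, and what becomes of it when the kind of energy, the level of theory or the medium changes? An answer needs a convention: unless the sentence names something else, read every energy as electronic energy at ωB97M-V/def2-TZVP on geometries from B3LYP-D3(BJ)/def2-SVP in the gas phase and every barrier as measured from the separated molecules. On that footing the calculation finds a barrier of 16.2 kcal/mol at ωB97M-V/def2-TZVP//B3LYP-D3(BJ)/def2-SVP in the gas phase, in electronic energy, above the separated molecules.

The bare electronic energy is the foot of a ladder of kinds of energy. Its first rung brings in zero-point energy, with a barrier of 19.1 kcal/mol at ωB97M-V/def2-TZVP//B3LYP-D3(BJ)/def2-SVP in the gas phase, in electronic energy with zero-point energy, above the separated molecules. The enthalpy of activation is the enthalpy of the transition state minus that of the separated reactants. For this quantity the step has a barrier of 18.0 kcal/mol at ωB97M-V/def2-TZVP//B3LYP-D3(BJ)/def2-SVP in the gas phase, in enthalpy, above the separated molecules. Free energy is the next rung, and the harmonic treatment gives a barrier of 32.6 kcal/mol at ωB97M-V/def2-TZVP//B3LYP-D3(BJ)/def2-SVP in the gas phase, in free energy (harmonic, 1 atm), above the separated molecules. Low modes can be handled after Grimme, which gives a barrier of 33.0 kcal/mol at ωB97M-V/def2-TZVP//B3LYP-D3(BJ)/def2-SVP in the gas phase, in free energy (low modes after Grimme, 1 atm), above the separated molecules. The choice of standard state remains, and the two treatments then come to a barrier of 30.7 kcal/mol at ωB97M-V/def2-TZVP//B3LYP-D3(BJ)/def2-SVP in the gas phase, in free energy (harmonic, 1 M), above the separated molecules and a barrier of 31.1 kcal/mol at ωB97M-V/def2-TZVP//B3LYP-D3(BJ)/def2-SVP in the gas phase, in free energy (low modes after Grimme, 1 M), above the separated molecules.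

The same structures serve for the next question, that of the level of theory. One set of structures, the saddle point and the minima on both sides as optimised at B3LYP-D3(BJ)/def2-SVP, gives a barrier in electronic energy above the separated molecules in the gas phase of 11.4 kcal/mol at B3LYP-D3(BJ)/def2-SVP, 16.4 kcal/mol at B3LYP-D3(BJ)/def2-TZVP, 8.7 kcal/mol at PBE0-D3(BJ)/def2-SVP, 14.0 kcal/mol at ωB97X-D/def2-SVP and 16.2 kcal/mol at ωB97M-V/def2-TZVP. Changing the basis set at the same functional, with B3LYP-D3(BJ)/def2-SVP as the reference, B3LYP-D3(BJ)/def2-TZVP//B3LYP-D3(BJ)/def2-SVP gives a barrier, counted from the separated molecules, that is 5.0 kcal/mol higher, in electronic energy in the gas phase. With the functional changed and the basis set kept, with B3LYP-D3(BJ)/def2-SVP as the reference, PBE0-D3(BJ)/def2-SVP//B3LYP-D3(BJ)/def2-SVP gives a barrier, counted from the separated molecules, that is 2.7 kcal/mol lower, in electronic energy in the gas phase, and with B3LYP-D3(BJ)/def2-SVP as the reference, ωB97X-D/def2-SVP//B3LYP-D3(BJ)/def2-SVP gives a barrier, counted from the separated molecules, that is 2.6 kcal/mol higher, in electronic energy in the gas phase.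

The medium comes last, and each solvent has two continuum models. Going from the gas phase to a conductor-like polarizable continuum model of acetonitrile at B3LYP-D3(BJ)/def2-SVP, in electronic energy, moves the barrier, counted from the separated molecules, by 0.8 kcal/mol: the two values count as about the same, and going from the gas phase to the SMD (solvation model based on density) continuum model of acetonitrile at B3LYP-D3(BJ)/def2-SVP, in electronic energy, raises the barrier, counted from the separated molecules, by 1.7 kcal/mol. The second solvent is next: going from the gas phase to a conductor-like polarizable continuum model of toluene at B3LYP-D3(BJ)/def2-SVP, in electronic energy, moves the barrier, counted from the separated molecules, by 0.5 kcal/mol: the two values count as about the same, and going from the gas phase to the SMD (solvation model based on density) continuum model of toluene at B3LYP-D3(BJ)/def2-SVP, in electronic energy, raises the barrier, counted from the separated molecules, by 1.4 kcal/mol.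

The step has a -7.3 kcal/mol reaction energy at B3LYP-D3(BJ)/def2-SVP in the gas phase, in electronic energy, between the minima at the two ends of the path. It has a -11.4 kcal/mol reaction energy at ωB97M-V/def2-TZVP//B3LYP-D3(BJ)/def2-SVP in the gas phase, in electronic energy, between the minima at the two ends of the path.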